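`O=[N+]([O-])/[CH:3]=[CH:7]/[CH:4]=[CH2:2].O=C[CH:6]=[CH2:8]`

Let us start with the bonds. C2-C6 forms and C3-C8 forms, and these two new bonds join the diene `O=[N+]([O-])/[CH:3]=[CH:7]/[CH:4]=[CH2:2]` to the alkene `O=C[CH:6]=[CH2:8]`. Inside the diene, C2-C4 drops to a single bond and C7-C3 drops to a single bond, while C4-C7 rises to a double bond. In the other molecule, C6-C8 drops to a single bond. The nitro group stands on C3 and the aldehyde group on C6. The product `O=C[C@H:6]1[CH2:2][CH:4]=[CH:7][C@@H:3]([N+](=O)[O-])[CH2:8]1` is a ring of six carbons, with the nitro group and the aldehyde group on ring carbons separated by C8. At the saddle point the reacting atoms form a ring of six atoms, the diene is s-cis, and the approach is endo.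

Now we ask what the climb to this saddle point costs. How high is it, and how far does the answer depend on the method that evaluates the energy on one fixed set of geometries? Before any value goes on the board we fix our convention: the level is ωB97M-V/def2-TZVP//B3LYP-D3(BJ)/def2-SVP in the gas phase and the energies are given in electronic energy, unless something else is named; a barrier is counted from the separated molecules.

For the climb we then write down a 16.8 kcal/mol barrier in electronic energy above the separated molecules at ωB97M-V/def2-TZVP//B3LYP-D3(BJ)/def2-SVP in the gas phase.

Next we leave the structures untouched and exchange only the method, taking the geometry's own level as the point of reference. For the change of basis set alone we note that in electronic energy in the gas phase, the change from B3LYP-D3(BJ)/def2-SVP to B3LYP-D3(BJ)/6-31G(d)//B3LYP-D3(BJ)/def2-SVP moves the barrier, counted from the separated molecules, by 0.3 kcal/mol, which counts as about the same. Turning to another functional, we see that in electronic energy in the gas phase, the change from B3LYP-D3(BJ)/def2-SVP to PBE0-D3(BJ)/def2-SVP//B3LYP-D3(BJ)/def2-SVP lowers the barrier, counted from the separated molecules, by 1.9 kcal/mol. For the third alternative, in electronic energy in the gas phase, the change from B3LYP-D3(BJ)/def2-SVP to M06-2X/def2-TZVP//B3LYP-D3(BJ)/def2-SVP raises the barrier, counted from the separated molecules, by 5.8 kcal/mol. Set side by side for this one saddle point, keeping the structures of the saddle point and of the minima on both sides as B3LYP-D3(BJ)/def2-SVP gave them, the barrier in electronic energy above the separated molecules in the gas phase is 9.9 kcal/mol at B3LYP-D3(BJ)/def2-SVP, 10.3 kcal/mol at B3LYP-D3(BJ)/6-31G(d), 15.8 kcal/mol at M06-2X/def2-TZVP, 8.0 kcal/mol at PBE0-D3(BJ)/def2-SVP and 16.8 kcal/mol at ωB97M-V/def2-TZVP.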